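Bonds to make and to break, by label, in `COC(=O)[c:5]1[cH:8][cH:7]oc(=O)[cH:6]1.C[C:3]#[CH:4]>>COC(=O)[C:5]1=[CH:8][C@@H:7]2OC(=O)[C@H:6]1[CH:4]=[C:3]2C`: that is where these notes start.

As drawn, from left to right, this step is a Diels-Alder reaction of a 2-pyrone with an alkyne.

Two bonds form: C6-C4 and C7-C3. No bond breaks as drawn, and the other four changes are changes of bond order. C5-C8 rises to a double bond. C6-C5 drops to a single bond. C8-C7 drops to a single bond. C4-C3 is the triple bond of the alkyne and stands as a double bond in the product.

Now the two molecules. Going round the pyrone ring: C5, C8, C7, the ring oxygen, the ring carbonyl carbon, C6, and back to C5. Written with localised double bonds, the ring has C6-C5 and C8-C7 as its two carbon-carbon double bonds, so C6, C5, C8 and C7 make up the diene, with C6 and C7 as its ends. C5 carries the methyl ester group. C6, C7 and C8 carry one hydrogen each. C6 stands between C5 and the ring carbonyl carbon, and C7 stands between C8 and the ring oxygen.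

The alkyne is propyne. C4 is its terminal carbon and carries one hydrogen; C3 carries the methyl group. The pairing as drawn joins C6 to the hydrogen-bearing C4 and C7 to the methyl-bearing C3.

What is new in the product is a bicyclic skeleton: C6 and C7 are now its bridgeheads, each bearing one hydrogen and drawn as a stereocentre, and the new double bonds are C5-C8, with the ester group on C5, and C4-C3, with the methyl group on C3.

Counted from the separated molecules; in this class two molecules meet at the saddle point; all at B3LYP-D3(BJ)/def2-SVP, geometries and harmonic frequencies too, as ideal gases at 298.15 K and 1 atm each.

A Gibbs free energy of activation adds to the electronic barrier the changes in zero-point energy, thermal enthalpy and, times minus the temperature, entropy.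

This reaction's barrier: 18.5 kcal/mol in electronic energy, 31.3 kcal/mol in free energy; the correction is +12.8 kcal/mol.

The entropy term alone comes to +12.5 kcal/mol: at the saddle point two molecules move as one unit, and free motion has turned into vibration.

157 reactions of the class are counted: their median correction is +13.5 kcal/mol, and four of five run from +12.4 kcal/mol to +14.8 kcal/mol; here it lies inside that range.

For a further reaction of the class: its electronic barrier plus 13.5 kcal/mol, margin 1.3 kcal/mol: enough in at least four of five counted reactions.

18.5 kcal/mol plus 13.5 kcal/mol makes 32.0 kcal/mol; computed: 31.3 kcal/mol; the gap, 0.7 kcal/mol, lies inside the margin.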